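What bonds change in `C1COC(/[C:6](=[O+:4]/[O-:8])[CH:5]2OCCO2)O1>>C1COC([C:6]([O:4][OH:8])=[C:5]2OCCO2)O1`, and what does its barrier say for a next step of the same kind?

The bond to make is H5-O8, and the bond to break is H5-C5. The step drawn here, read from left to right, is a 1,4-shift of a hydrogen from the syn alkyl group of a carbonyl oxide to its end oxygen. Let us take the reactant slowly. It is a neutral molecule with two formal charges: C6 is double-bonded to O4, which carries the positive charge, and O4 is singly bonded to the end oxygen O8, which carries the negative charge. C6 has two further substituents, both dioxolane rings. Each ring is five-membered and is joined to C6 through the ring carbon that stands between its two oxygens. One of these ring carbons is C5, which also bears H5, the hydrogen that shifts. In the product, C6 bears a hydroperoxide group, with O8 now holding the former H5. C6-O4 drops to a single bond and C5-C6 rises to a double bond, leaving C5 with no hydrogen. The product carries no formal charges.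

On geometries from B3LYP-D3(BJ)/def2-SVP throughout: electronic energies in the gas phase, with barriers from the reactant at its lowest located minimum. -0.4 kcal/mol: by so much this step's barrier moves from B3LYP-D3(BJ)/def2-SVP, 22.7 kcal/mol, to ωB97M-V/def2-TZVP, 22.3 kcal/mol. Eight of ten of the 52 steps of its class computed alike show a move between -0.9 kcal/mol and +0.8 kcal/mol, with a median of +0.1 kcal/mol: this step lies inside that span. In the median the class hardly moves, by +0.1 kcal/mol: what matters is the allowance; what carries over to a next step computed alike is the barrier at B3LYP-D3(BJ)/def2-SVP plus the class's median, with an allowance of 1.0 kcal/mol, as an estimate of the barrier at ωB97M-V/def2-TZVP: in the class itself that held for eight of ten or more of the steps. If nothing is added, this step's barrier at B3LYP-D3(BJ)/def2-SVP is 0.4 kcal/mol off the one at ωB97M-V/def2-TZVP; with the median added the sum reads 22.8 kcal/mol and misses by 0.5 kcal/mol: within the allowance; for this one step adding the median widens the miss. None of the 52 steps counted is this step.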